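Question: for the addition of `[CH:3]#[N+:5][NH-:6]` to `[CH2:1]=[CH:2]CCC`, which gives `CCC[C@H]1C=NNC1`, what does "the barrier" mean, and what values does it take?

Two bonds have to be made: C3-C2 forms and N6-C1 forms. No bond of the drawn structures is broken outright. C3-N5 drops to a double bond, and C2-C1 drops to a single bond. The product holds a ring of five atoms, with the propyl chain on C2. At the saddle point the reacting atoms likewise form a ring of five atoms. How high does this saddle point lie above the two molecules, and how does the answer depend on the kind of energy, on the level of theory and on the medium?

A convention comes before any value: unless something else is named, an energy here is an electronic energy at ωB97M-V/def2-TZVP on geometries from B3LYP-D3(BJ)/def2-SVP in the gas phase, and a barrier is counted from the separated molecules. Under it the calculation gives a 9.2 kcal/mol barrier in electronic energy above the separated molecules at ωB97M-V/def2-TZVP//B3LYP-D3(BJ)/def2-SVP in the gas phase.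

Now the kind of energy, one correction at a time. With the vibrational ground state counted in, going from electronic energy to electronic energy with zero-point energy at B3LYP-D3(BJ)/def2-SVP in the gas phase raises the barrier, counted from the separated molecules, by 1.4 kcal/mol. For the thermal terms, going from electronic energy to enthalpy at B3LYP-D3(BJ)/def2-SVP in the gas phase moves the barrier, counted from the separated molecules, by 0.7 kcal/mol, which counts as about the same. The next kind is the free energy, where going from electronic energy to free energy (harmonic, 1 atm) at B3LYP-D3(BJ)/def2-SVP in the gas phase raises the barrier, counted from the separated molecules, by 12.9 kcal/mol. The treatment of low modes after Grimme gives each vibration an entropy lying between that of a harmonic oscillator and that of a free rotor, the closer to the rotor the softer the vibration, while zero-point energy and enthalpy stay harmonic. With this treatment, going from electronic energy to free energy (low modes after Grimme, 1 atm) at B3LYP-D3(BJ)/def2-SVP in the gas phase raises the barrier, counted from the separated molecules, by 13.3 kcal/mol. The standard state is the remaining choice, and the computed result for it is a 20.2 kcal/mol barrier in free energy (harmonic, 1 M) above the separated molecules at ωB97M-V/def2-TZVP//B3LYP-D3(BJ)/def2-SVP in the gas phase.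

Next the level of theory, on unchanged geometries: with the saddle point and the minima on both sides kept as optimised at B3LYP-D3(BJ)/def2-SVP, the barrier in electronic energy above the separated molecules in the gas phase comes to 5.9 kcal/mol at B3LYP-D3(BJ)/def2-SVP, 4.6 kcal/mol at B3LYP-D3(BJ)/6-31G(d), 10.7 kcal/mol at ωB97X-D/def2-TZVP and 9.2 kcal/mol at ωB97M-V/def2-TZVP. Against the geometry's own level, going from B3LYP-D3(BJ)/def2-SVP to B3LYP-D3(BJ)/6-31G(d)//B3LYP-D3(BJ)/def2-SVP, in electronic energy in the gas phase, lowers the barrier, counted from the separated molecules, by 1.3 kcal/mol. Likewise, going from B3LYP-D3(BJ)/def2-SVP to ωB97X-D/def2-TZVP//B3LYP-D3(BJ)/def2-SVP, in electronic energy in the gas phase, raises the barrier, counted from the separated molecules, by 4.8 kcal/mol.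

Finally the medium, described by continuum models. For toluene, going from the gas phase to a conductor-like polarizable continuum model of toluene at B3LYP-D3(BJ)/def2-SVP, in electronic energy, raises the barrier, counted from the separated molecules, by 1.3 kcal/mol, while going from the gas phase to the SMD (solvation model based on density) continuum model of toluene at B3LYP-D3(BJ)/def2-SVP, in electronic energy, moves the barrier, counted from the separated molecules, by 0.3 kcal/mol, which counts as about the same. For acetonitrile, going from the gas phase to a conductor-like polarizable continuum model of acetonitrile at B3LYP-D3(BJ)/def2-SVP, in electronic energy, raises the barrier, counted from the separated molecules, by 2.3 kcal/mol, and going from the gas phase to the SMD (solvation model based on density) continuum model of acetonitrile at B3LYP-D3(BJ)/def2-SVP, in electronic energy, raises the barrier, counted from the separated molecules, by 1.2 kcal/mol.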